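`CC(C)C/[CH:8]=[CH:1]/[CH2:6][SiH:4](C)C>>CC(C)C[C@H:8]([CH:1]=[CH2:6])[SiH:4](C)C`

`C[Si](C)(C)/[CH:8]=[CH:1]/[CH2:6][SiH:4](C)C>>C[Si](C)(C)[C@H:8]([SiH:4](C)C)[CH:1]=[CH2:6]`

The two reactions shown share their class: either one, taken from left to right as drawn, is a 1,3-silyl shift of an allylsilane.

The single change between the two structures is the group on C8: an isobutyl group in the isobutyl member, a trimethylsilyl group in the trimethylsilyl member. On the left-hand side of each reaction stands an allylsilane: C8 and C1 are joined by a double bond, C1 carries the methylene carbon C6, and C6 carries the dimethylsilyl group through its silicon, Si4. On the right-hand side stands an isomer with a terminal vinyl group: C6 is the methylene end of that vinyl group, and C1 joins it to C8, which holds Si4. The right-hand side has the bond Si4-C8, which the left-hand side lacks, and Si4-C6 is gone. C6-C1 rises to a double bond and C1-C8 drops to a single bond. C8 is an alkene carbon on the left and a saturated stereocentre on the right. The changed group sits directly on C8, an atom whose bonds change, on both sides of each reaction. On the right-hand side of the isobutyl member, C8 holds one silicon group, Si4; on the right-hand side of the trimethylsilyl member, it holds two, Si4 and the trimethylsilyl silicon.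

Lower means more negative or less positive, and a lower member is named only where the two differ by more than 1.0 kcal/mol; the structures of reactants and products were optimised once, at B3LYP-D3(BJ)/def2-SVP, and their harmonic frequencies come from that level too; only the kind of energy changes; level and medium stay B3LYP-D3(BJ)/def2-SVP and the gas phase; for both members the reaction energy is taken between the reactant and the product, each at its lowest located minimum, right-hand side less left-hand side; the conditions behind a free energy are an ideal gas at 1 atm for each molecule, and 298.15 K.

In electronic energy the reaction energy of the isobutyl member is 3.2 kcal/mol and that of the trimethylsilyl member -0.4 kcal/mol, so that the trimethylsilyl member lies 3.6 kcal/mol lower.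

Taken in free energy, the reaction energy is 4.1 kcal/mol in the isobutyl member's case and 0.5 kcal/mol in the trimethylsilyl member's; the two differ by 3.6 kcal/mol, with the trimethylsilyl member the lower.

The difference, the trimethylsilyl member's reaction energy less the isobutyl member's, is what a formal exchange would cost or give: the trimethylsilyl member's reaction forwards together with the isobutyl member's backwards.

The step from electronic energy to free energy changes the reaction energy of the isobutyl member by +0.9 kcal/mol and that of the trimethylsilyl member by +0.9 kcal/mol; the difference is -3.6 kcal/mol both times: unchanged to the tenth.

For this class the count runs over 241 pairs, which draw on 183 reactions: by size, reaction energies shift by 0.4 kcal/mol in the median and differences change by 0.4 kcal/mol; eight in ten differences change by no more than 0.9 kcal/mol; of 133 pairs with a lower member in electronic energy, that member is still the lower in free energy in 111, the other one in none, and the call is too close in 22; that count includes this pair.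

If a further pair from the class is to be judged, estimate the difference in free energy by the one in electronic energy; eight times out of ten the two lie within 0.9 kcal/mol; the lower member stays the lower in 111 of 133 pairs that can be ranked; single reaction energies are shifted no more than differences in this class: 0.4 kcal/mol against 0.4 kcal/mol in the median; whether the harmonic treatment is right in itself, these counts do not say.

In this pair the difference is the same to the tenth at both settings, within the rule's 0.9 kcal/mol; the ranking is the same both times: the trimethylsilyl member lies lower in electronic energy and in free energy.

How often such an estimate holds was counted on some computed cases of the class; for further cases it may hold less often.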